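The bonds to be made and broken can be read from `C[N+:2](=[CH2:9])[N-:5]C(=O)C(F)(F)F.FC(F)C[C:1]#[CH:3]>>C[N:2]1[CH2:9][C:1](CC(F)F)=[CH:3][N:5]1C(=O)C(F)(F)F`: C9-C1 and N5-C3 form, C9-N2 drops to a single bond, and the triple bond C1-C3 becomes a double bond. The step drawn here, read from left to right, is a 1,3-dipolar cycloaddition of an azomethine imine to an alkyne. One molecule is built on a chain of three atoms, C9, N2 and N5. C9 is a methylene end, doubly bonded to N2. N2 carries the formal positive charge and a methyl group. N5, singly bonded to N2, carries the formal negative charge and a trifluoroacetyl group, attached through its carbonyl carbon. The other molecule is a terminal alkyne. Its end carbon C3 bears one hydrogen, and its inner carbon C1 bears a difluoroethyl group, whose methylene stands next to C1 and whose outer carbon holds two fluorines. The methylene end of the chain thus meets the substituted alkyne carbon, and the negatively charged nitrogen meets the end carbon. New in the product is a five-membered ring of N2, C9, C1, C3 and N5, neutral at both nitrogens. C9 now lies between N2 and C1, and C3 now links its hydrogen-bearing carbon to the acylated N5, with the ring double bond between C1 and C3. B3LYP-D3(BJ)/def2-SVP, gas phase, for energies, geometries and harmonic frequencies alike; in this class two molecules meet at the saddle point, and both barriers count from the separated molecules. No vibration is ever at rest; what all of them keep at absolute zero is the zero-point energy, and its change enters the barrier. This step's barrier is 5.3 kcal/mol in electronic energy and 6.5 kcal/mol with zero-point energy: a correction of +1.2 kcal/mol. 392 steps of the class are counted: their median correction is +1.0 kcal/mol, and four of five run from +0.7 kcal/mol to +1.4 kcal/mol; this step's correction lies inside that range. Once 1.0 kcal/mol was added, the electronic barrier came within the margin, 0.4 kcal/mol, of the barrier with zero-point energy in at least four of five counted steps; estimate a further step likewise. On this step the rule predicts 6.3 kcal/mol, the calculation finds 6.5 kcal/mol, 0.2 kcal/mol away, inside the margin.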